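`CC(C)/[CH:9]=[S+:6]/[O-:1].[CH2:8]=[CH2:3]`

The forecaster pictured a bent three-atom unit with C9 and O1 as its ends, meeting a two-atom alkene. The step as drawn is `CC(C)/[CH:9]=[S+:6]/[O-:1].[CH2:8]=[CH2:3]>>CC(C)[C@@H:9]1[S:6][O:1][CH2:3][CH2:8]1`. As drawn, from left to right, this step is a 1,3-dipolar cycloaddition of a sulfine (a thiocarbonyl oxide) to an alkene. Partner A is `CC(C)/[CH:9]=[S+:6]/[O-:1]`, which bears O1, S6 and C9, and partner B is `[CH2:8]=[CH2:3]`, which bears C3 and C8. On the left, C9 carries the isopropyl group and is joined to S6, which in turn bears O1; the drawing gives S6 a positive and O1 a negative formal charge. On the right stands the ring `CC(C)[C@H:9]1[CH2:8][CH2:3][O:1][S:6]1`. Two bonds form, C9-C8 and O1-C3, and a five-membered ring closes with S6 and O1 side by side. C9-S6 and C8-C3 drop to single bonds.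

The forecaster reasoned that a symmetric, unactivated alkene would exert no strong electronic bias. It reasoned that the barrier would be set mainly by the distortion needed to bend the three-atom unit and to pyramidalize the carbons of partner B. The forecaster judged sulfines to be only moderately reactive, and it thought that the isopropyl group on C9 would add some cost on the carbon side. The forecaster reasoned that C9 was the more polarizable end and that the new carbon-carbon bond would be the stronger one. C9-C8 should therefore be somewhat further along than O1-C3. O1 should be the harder end, tightly held by S6, and its bond to C3 should trail slightly. The forecaster assumed that the isopropyl group would offset part of this difference. O1-C3 was therefore expected to stay slightly longer than C9-C8 at the saddle point. The forecaster reasoned that an exothermic step should have no late saddle point, and it expected a central one.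

The path has a single stage, and its saddle point has a single imaginary frequency of 427i cm-1. C9-C8 makes up 59% of the stretching of the two forming bonds in the imaginary mode, and O1-C3 makes up 41% of the stretching of the two forming bonds in the imaginary mode. The optimised structure has a C9-C8 distance of 2.19 Å at the transition state. The forecast of 2.25 Å for C9-C8 was 0.06 Å too long, which counts as a hit. On the oxygen side, the same structure has an O1-C3 distance of 2.20 Å. The forecast of 2.30 Å for O1-C3 was 0.10 Å too long, which counts as a hit. The closed ring has a C9-C8 distance of 1.54 Å at the product end of the path and an O1-C3 distance of 1.42 Å.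

How far have the bonds come? By bond order is meant the Wiberg bond order in the IAO basis, by charge the IAO charge, at B3LYP-D3(BJ)/def2-SVP. The two forming bonds show a C9-C8 bond order of 0.39 at the transition state and an O1-C3 bond order of 0.32. Within the frameworks of the two partners, the calculation has a C9-S6 bond order of 1.31, a C8-C3 bond order of 1.57 and an S6-O1 bond order of 1.15. C9-C8 has made 39% of its change in bond order, and O1-C3 has made 32% of its change in bond order. The two forming bonds have made 36% of their change in bond order on average. The blind forecast that the transition state would be central does not hold: the saddle point is early.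

There remain the energies. Barriers are counted from the separated molecules; unless something else is named they are given in electronic energy, in the gas phase, at ωB97M-V/def2-TZVP//B3LYP-D3(BJ)/def2-SVP. For the whole step the calculation finds a reaction energy in electronic energy between the separate, relaxed molecules of the two sides at ωB97M-V/def2-TZVP//B3LYP-D3(BJ)/def2-SVP in the gas phase that comes to -36.6 kcal/mol. How high is the pass, and what goes into it? The electronic distortion energy of partner A at B3LYP-D3(BJ)/def2-SVP in the gas phase, 13.9 kcal/mol, is larger than that of partner B, 5.7 kcal/mol. The 13.9 kcal/mol of electronic energy to distort partner A, the 5.7 kcal/mol of electronic energy to distort partner B and the electronic interaction energy of -9.6 kcal/mol between them add up to the barrier of 10.0 kcal/mol in electronic energy above the separated molecules at B3LYP-D3(BJ)/def2-SVP in the gas phase. Keeping the structures of the saddle point and of the minima on both sides as B3LYP-D3(BJ)/def2-SVP gave them, the barrier in electronic energy above the separated molecules in the gas phase is 10.0 kcal/mol at B3LYP-D3(BJ)/def2-SVP, 10.2 kcal/mol at B3LYP-D3(BJ)/6-31G(d), 9.5 kcal/mol at PBE0-D3(BJ)/def2-SVP, 16.6 kcal/mol at PBE0-D3(BJ)/def2-TZVP and 20.7 kcal/mol at ωB97M-V/def2-TZVP. The blind forecast of 16.0 kcal/mol for the barrier in electronic energy above the separated molecules at ωB97M-V/def2-TZVP//B3LYP-D3(BJ)/def2-SVP in the gas phase was 4.7 kcal/mol too low.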